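`COC[S:1]C.Fc1c(F)c(F)c([C:6](=[O:4])[O:2][OH:5])c(F)c1F`

Sulfur S1 in `COC[S:1]C` carries two groups: a methyl group and a methoxymethyl group, whose ether oxygen stands two bonds from S1. The other partner, `[O:4]=[C:6]([O:2][OH:5])c1c(F)c(F)c(F)c(F)c1F`, holds a peroxide chain. H5 sits on the outer oxygen O5, O5 is bonded to O2, and O2 is bonded to the carbonyl carbon C6. That carbon also bears the carbonyl oxygen O4 and a ring with five fluorine atoms. The reaction as drawn is `COC[S:1]C.Fc1c(F)c(F)c([C:6](=[O:4])[O:2][OH:5])c(F)c1F>>COC[S@@:1](C)=[O:5].Fc1c(F)c(F)c([C:6]([OH:4])=[O:2])c(F)c1F`.

The step drawn here, read from left to right, is an oxidation of a sulfide or thiophene at sulfur by a peracid.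

Reading the two sides of the drawing, S1-O5 forms, H5-O4 forms, O5-H5 breaks and O5-O2 breaks, so O5 passes to S1 and H5 passes to O4. On the right-hand side, O2-C6 rises to a double bond and C6-O4 drops to a single bond.

From these structures one would expect the ring with its fluorine atoms to pull density from the peroxide unit. The forecaster reasoned that O5 should become strongly electrophilic. It reasoned that the barrier should lie below that of an ordinary aromatic peracid. The forecaster pictured H5 still on O5 at the transition state. It expected the oxygen-oxygen cleavage to come first and the shift of H5 to come second. The forecaster judged that the transition state should lie midway along the heavy-atom motion. It concluded that the path would run in two stages through a single transition state. Heavy-atom transfer would come first and the proton shift afterward.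

The calculation now takes over, under two conventions. By bond order is meant the Wiberg bond order in the IAO basis, by charge the IAO charge. Barriers are counted from the complex of the two partners; unless something else is named they are given in electronic energy, in the gas phase, at B3LYP-D3(BJ)/def2-SVP.

S1, O5, O2, H5 and O4 are the atoms to watch along the path: at 3% of the stretch of the path in which the bonds change the electronic energy at B3LYP-D3(BJ)/def2-SVP in the gas phase is 9.8 kcal/mol above the complex of the two partners, with S1-O5 at 2.55 Å (bond order 0.11), H5-O4 at 1.84 Å (0.07), O5-H5 at 0.99 Å (0.76), O5-O2 at 1.50 Å (0.86).

Where does the transition state lie?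

The transition state comes at 28% of the stretch of the path in which the bonds change. The climb to that saddle point comes out as a 12.9 kcal/mol barrier in electronic energy above the complex of the two partners at B3LYP-D3(BJ)/def2-SVP in the gas phase. Beside it stands a 19.4 kcal/mol barrier in electronic energy above the complex of the two partners at ωB97M-V/def2-TZVP//B3LYP-D3(BJ)/def2-SVP in the gas phase. The blind forecast of 11.0 kcal/mol for the barrier in electronic energy above the complex of the two partners at B3LYP-D3(BJ)/def2-SVP in the gas phase was 1.9 kcal/mol too low, which counts as a hit. Around O5, at the transition state, O5-H5 is less advanced than O5-O2. On its place along the path, the blind forecast that the transition state would be central does not hold: judged by how far the bond changes have come, the transition state is early.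

Do the bonds change together or one after the other?

O5-O2 reaches half of its change at 35% of the stretch of the path in which the bonds change, and S1-O5 reaches half of its change at 45% of that stretch. At H5, H5-O4 reaches half of its change at 90% of that stretch, and O5-H5 reaches half of its change at 92% of that stretch. As to the sequence, the blind forecast that O5-O2 would change before H5-O4 along the path holds: along the path O5-O2 changes before H5-O4. The forecast that the path would run in two stages does not hold: along the path the bonds change in one stage.

The bonds to look at now are O5-O2 and O5-H5: at 77% of the stretch of the path in which the bonds change the electronic energy at B3LYP-D3(BJ)/def2-SVP in the gas phase is 2.7 kcal/mol below the complex of the two partners, with S1-O5 at 1.71 Å (bond order 0.92), H5-O4 at 1.64 Å (0.21), O5-H5 at 1.07 Å (0.63), O5-O2 at 2.27 Å (0.07). The point at 77% of that stretch is not the path's end: its energy stands 38.1 kcal/mol above the minimum at the product end of the path. The calculation gives a -40.8 kcal/mol reaction energy in electronic energy between the minima at the two ends of the path at B3LYP-D3(BJ)/def2-SVP in the gas phase. Oxidised sulfur needs a larger basis than def2-SVP. With the geometries unchanged, a better level, ωB97M-V/def2-TZVP, gives this step a reaction energy of -51.6 kcal/mol.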